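The question: for the reaction `C=C/[CH:3]=[N+:5](/C)[O-:1].C/[N:4]=[CH:2]/CC(F)(F)F>>C=C[C@H:3]1[N:5](C)[O:1][N:4](C)[C@H:2]1CC(F)(F)F`, which bonds change, where does the transition state lie, and how high is the barrier?

At the reactant end of the path stand two molecules. The first is `C=C/[CH:3]=[N+:5](/C)[O-:1]`. In it, C3 carries one hydrogen and a vinyl group and is double-bonded to N5. N5 carries a methyl group and O1, and it has a formal positive charge, while O1 has a formal negative charge and is joined to N5 alone. The three atoms C3, N5 and O1 make up the dipole, with N5 as its middle atom. The second molecule is `C/[N:4]=[CH:2]/CC(F)(F)F`. In it, C2 carries one hydrogen and a methylene group that bears the trifluoromethyl group, and it is double-bonded to N4, which carries a methyl group.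

As drawn, from left to right, this step is a 1,3-dipolar cycloaddition of a nitrone to an imine. This way round is one of two ways in which these two partners could add; calculation alone does not settle which way such partners take in an experiment.

The drawing fixes which atoms meet: C3 meets C2, and O1 meets N4. So C3-C2 forms and O1-N4 forms. C3-N5 drops to a single bond, and C2-N4 drops to a single bond. The new ring holds five atoms: C3, C2, N4, O1 and N5. In the product, `C=C[C@H:3]1[N:5](C)[O:1][N:4](C)[C@H:2]1CC(F)(F)F`, O1 stands between N5 and N4, the formal charges on N5 and O1 are gone, and the vinyl group on C3 and the side chain on C2 are still in place.

On the numbers, what follows is electronic energy at B3LYP-D3(BJ)/def2-SVP in the gas phase, with each barrier counted from the complex of the two partners, wherever nothing else is named. As for the bonds, by bond order is meant the Wiberg bond order in the IAO basis. In the calculation, the path runs in one stage.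

To follow the ring closure, watch C3 with C2 and O1 with N4: the point at 27% of the stretch of the path in which the bonds change has an electronic energy at B3LYP-D3(BJ)/def2-SVP in the gas phase of 25.2 kcal/mol above the complex of the two partners, with 2.35 Å for C3-C2 (bond order 0.14), 2.33 Å for O1-N4 (0.11).

Where does the transition state lie on the path? The transition state is reached at 58% of the stretch of the path in which the bonds change.

And where does it lie by bond order? The two forming bonds have made 50% of their change in bond order at the transition state, on average: by that measure (under 40% early, over 60% late) it is central; where it lies on the way, in per cent of the stretch, is another measure.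

How high is the barrier? The calculation finds a barrier that comes to 35.5 kcal/mol in electronic energy above the complex of the two partners at B3LYP-D3(BJ)/def2-SVP in the gas phase. Beside it stands a barrier that comes to 37.6 kcal/mol in electronic energy above the complex of the two partners at ωB97M-V/def2-TZVP//B3LYP-D3(BJ)/def2-SVP in the gas phase.

This transition state is endo, with the methyl group on N4 pointing to the side of N5.

Next, return to C3-C2 and O1-N4: the point at 76% of the stretch of the path in which the bonds change has an electronic energy at B3LYP-D3(BJ)/def2-SVP in the gas phase of 31.7 kcal/mol above the complex of the two partners, with 1.70 Å for C3-C2 (bond order 0.80), 1.91 Å for O1-N4 (0.58).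

The point at 76% of that stretch is not the path's end: its energy stands 10.8 kcal/mol above the minimum at the product end of the path. The step as a whole has a reaction energy that comes to 20.9 kcal/mol in electronic energy between the minima at the two ends of the path at B3LYP-D3(BJ)/def2-SVP in the gas phase.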